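Two bonds have to be made in `O=C(C(F)(F)F)/[CH:2]=[S+:5]/[O-:3].CC(=O)OCC[C:4]#[CH:1]>>CC(=O)OCC[C:4]1=[CH:1][C@@H:2](C(=O)C(F)(F)F)[S:5][O:3]1`: C2-C1 and O3-C4. Nothing has to be broken outright. C2-S5, double in the sulfine, drops to a single bond, and C1-C4, a triple bond as drawn, stands as a double bond in the ring. As drawn, from left to right, this step is a 1,3-dipolar cycloaddition of a sulfine (a thiocarbonyl oxide) to an alkyne. This sulfine has two forms, and this step starts from the one with the larger group on carbon across from the oxygen; its barrier and reaction energy count from that form alone.

Read the partners from the left. In the sulfine, C2 carries one hydrogen and a carbonyl group, and that carbonyl carbon carries the trifluoromethyl group; S5 bears a formal positive charge and O3 a formal negative one. In the alkyne, C1 is the terminal carbon with its hydrogen, and C4 carries a chain of two methylene groups that ends in the acetate ester. C2 is joined to C1 and O3 to C4, and S5 already links C2 to O3, so a ring of five atoms closes, running C2, C1, C4, O3, S5. In that ring, C2 keeps its carbonyl group and its hydrogen and becomes a stereocentre, C4 keeps its chain, and S5 and O3 bear no formal charge.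

What the drawing leaves open is the course of the step along its path, and that needs numbers. In what follows, unless something else is named, barriers are counted from the complex of the two partners and given in electronic energy, in the gas phase, at B3LYP-D3(BJ)/def2-SVP. Likewise, by bond order is meant the Wiberg bond order in the IAO basis, by charge the IAO charge.

Where on the path does the transition state lie? 40% of the stretch of the path in which the bonds change lies before the transition state. The pairs to look at there are C2 with C1 and O3 with C4, and at 40% of the stretch of the path in which the bonds change, the electronic energy at B3LYP-D3(BJ)/def2-SVP in the gas phase is 20.3 kcal/mol above the complex of the two partners, with C2-C1 at 2.10 Å (bond order 0.40), O3-C4 at 2.19 Å (0.29). How high does the transition state stand? The calculation gives a barrier of 20.3 kcal/mol in electronic energy above the complex of the two partners at B3LYP-D3(BJ)/def2-SVP in the gas phase. Beside it stands a barrier of 28.1 kcal/mol in electronic energy above the complex of the two partners at ωB97M-V/def2-TZVP//B3LYP-D3(BJ)/def2-SVP in the gas phase. How far have the two new bonds come at the transition state? Early or late is judged here by the bond orders: on average the two forming bonds have come 34% of their way at the transition state (early under 40%, late over 60%), which makes it early; the place on the way, in per cent of the stretch, is a second measure. The reacting atoms form a ring of five atoms at the transition state, and its shape is s-cis: the non-reacting carbonyl group on C2 has its oxygen on the same side of its bond to C2 as the double bond C2-S5.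

The path runs in one stage. Then the same pairs, C2 with C1 and O3 with C4, come up again, and at 97% of the stretch of the path in which the bonds change, the electronic energy at B3LYP-D3(BJ)/def2-SVP in the gas phase is 36.9 kcal/mol below the complex of the two partners, with C2-C1 at 1.56 Å (bond order 0.97), O3-C4 at 1.46 Å (0.98). The path goes on beyond the point at 97% of that stretch: the energy there is still 13.9 kcal/mol above the minimum at the product end of the path. The step comes out with a -50.8 kcal/mol reaction energy in electronic energy between the minima at the two ends of the path at B3LYP-D3(BJ)/def2-SVP in the gas phase. Oxidised sulfur needs a larger basis than def2-SVP. This step's reaction energy is better taken from ωB97M-V/def2-TZVP, which on the same geometries gives -45.5 kcal/mol.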